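Notes to self on `C[C:7]1([C:2](N)=[CH2:3])C[N:4]1[CH3:1]>>C/[C:7](C[N:4]=[CH2:1])=[C:2](/N)[CH3:3]`. Reading the reactant `[CH2:3]=[C:2](N)[C:7]1(C)C[N:4]1[CH3:1]` as drawn: a three-membered ring holds N4, C7 and one methylene carbon. N4 carries the methyl group C1, and H1 is one of its hydrogens. C7 carries a methyl group and the vinyl carbon C2, which bears an amino group and is doubly bonded to the terminal methylene C3. In the product `[CH2:1]=[N:4]C/[C:7](C)=[C:2](/[CH3:3])N` the small ring is gone, and the former H1 sits on C3, which is now a methyl group.

The bookkeeping, bond by bond. C1-H1 breaks. C3-H1 forms. C7-N4 breaks, which opens the small ring. C1-N4 rises to a double bond, C2-C7 rises to a double bond, and C3-C2 drops to a single bond. At the saddle point the reacting atoms H1, C1, N4, C7, C2 and C3 form a ring of six atoms.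

The saddle point and the minima on both sides were optimised at B3LYP-D3(BJ)/def2-SVP; the other levels are single points on those structures. Convention for the energies: barriers are counted from the minimum at the reactant end of the path; unless something else is named they are given in electronic energy, in the gas phase, at B3LYP-D3(BJ)/def2-SVP.

Questions for later. How high is the barrier for this hydrogen shift with ring opening? By how much does the number differ when the level is changed?

Shifts come ahead of the barriers, with the same basis set taken ahead of the other one. According to the calculation, going from B3LYP-D3(BJ)/def2-SVP to B3LYP/def2-SVP//B3LYP-D3(BJ)/def2-SVP, in electronic energy in the gas phase, raises the barrier, counted from the minimum at the reactant end of the path, by 1.1 kcal/mol. For the second change of level, going from B3LYP-D3(BJ)/def2-SVP to ωB97M-V/def2-TZVP//B3LYP-D3(BJ)/def2-SVP, in electronic energy in the gas phase, raises the barrier, counted from the minimum at the reactant end of the path, by 6.8 kcal/mol.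

Now the barriers in that order of levels: with the saddle point and the minima on both sides kept as optimised at B3LYP-D3(BJ)/def2-SVP, the barrier in electronic energy above the minimum at the reactant end of the path in the gas phase comes to 42.9 kcal/mol at B3LYP-D3(BJ)/def2-SVP, 44.0 kcal/mol at B3LYP/def2-SVP and 49.6 kcal/mol at ωB97M-V/def2-TZVP.

Reaction energies, kept apart from the barriers. At the geometry's own level the step has a reaction energy in electronic energy between the minima at the two ends of the path at B3LYP-D3(BJ)/def2-SVP in the gas phase that comes to -13.0 kcal/mol. Next comes a reaction energy in electronic energy between the minima at the two ends of the path at B3LYP/def2-SVP//B3LYP-D3(BJ)/def2-SVP in the gas phase that comes to -13.8 kcal/mol. The third entry is a reaction energy in electronic energy between the minima at the two ends of the path at ωB97M-V/def2-TZVP//B3LYP-D3(BJ)/def2-SVP in the gas phase that comes to -11.0 kcal/mol.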